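Which bonds have to be made and broken in `COC(OC)[C:3](/[CH:9]=[CH:8]\[CH:2]=[CH2:7])=[O:4]>>COC(OC)[C:3]1=[CH:9][CH:8]=[CH:2][CH2:7][O:4]1`? You have one to make, C7-O4, between the terminal carbon of the chain and the carbonyl oxygen. As drawn, from left to right, this step is a 6 pi electrocyclic ring closure.

What is the reactant? It is a ketone: C3 carries the double bond to O4, a dimethoxymethyl group on one side and the chain C9, C8, C2, C7 on the other. That chain is a diene with two double bonds, C8-C9 and C7-C2, and C7 is a terminal methylene carbon. The drawing places C3 and C2 on the same side of the C8-C9 double bond.

And what has to be broken? No bond is lost outright; three double bonds each drop to a single bond: C3-O4, C8-C9 and C7-C2. Where do the double bonds go? C9-C3 rises to a double bond, and C2-C8 rises to a double bond.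

What do you have in the product, `COC(OC)[C:3]1=[CH:9][CH:8]=[CH:2][CH2:7][O:4]1`? A six-membered ring of O4, C3, C9, C8, C2 and C7, closed by the new C7-O4 bond. O4 now bears two carbons, C3 and C7, and C3 keeps the dimethoxymethyl group.

B3LYP-D3(BJ)/def2-SVP for energies, geometries and harmonic frequencies alike, an ideal gas at 298.15 K and 1 atm; in this class one molecule passes through the saddle point, and barriers count from the reactant at its lowest located minimum. A Gibbs free energy of activation adds to the electronic barrier the changes in zero-point energy, thermal enthalpy and, times minus the temperature, entropy. In electronic energy the barrier is 21.2 kcal/mol, in free energy 22.5 kcal/mol: this step's correction comes to +1.3 kcal/mol. 173 of this class's steps give a median correction of +0.8 kcal/mol; their middle four fifths span 0.0 kcal/mol to +1.3 kcal/mol; the step told here lies at the upper end of that range. Adding 0.8 kcal/mol to the electronic barrier of each of these steps gave the one in free energy to within 0.8 kcal/mol in at least four cases in five: the margin to keep. This step's own sum, 22.0 kcal/mol, misses the computed 22.5 kcal/mol by 0.5 kcal/mol: inside the margin.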